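`C/[N:9]=[N+:8](\C)[N-:4]C(=O)C(F)(F)F.c1cncc([C:6]#[CH:2])c1>>C[N:9]1[N:8](C)[N:4](C(=O)C(F)(F)F)[CH:2]=[C:6]1c1cccnc1`

`C/[N:9]=[N+:8](\C)[N-:4]C(=O)C(F)(F)F.CC(C)[C:6]#[CH:2]>>CC(C)[C:6]1=[CH:2][N:4](C(=O)C(F)(F)F)[N:8](C)[N:9]1C`

Each of the two reactions drawn here, read from left to right, is a 1,3-dipolar cycloaddition of an azimine to an alkyne.

The azimine is the same molecule in the 3-pyridyl member and the isopropyl member: a chain of three nitrogen atoms, N9, N8 and N4. N9 carries a methyl group and is double-bonded to N8, which carries a second methyl group and the formal positive charge. N4 is singly bonded to N8, holds the formal negative charge and bears a trifluoroacetyl group, attached through its carbonyl carbon. The partner in each member is a terminal alkyne with the triple bond C6-C2: C2 carries a hydrogen atom, and C6 carries the substituent. Two bonds form in both members, N9-C6 and N4-C2, and neither reaction severs any link between atoms. N9-N8 drops to a single bond, and C6-C2 becomes a double bond. The one group that differs is the substituent on C6, an atom that gains a bond. In the 3-pyridyl member it is a six-membered pyridine ring, attached through a ring carbon with one carbon between it and the ring nitrogen. In the isopropyl member it is a carbon bearing two methyl groups and one hydrogen atom. Each product is a neutral five-membered ring of N9, N8, N4, C2 and C6, with methyl groups on N9 and N8, the trifluoroacetyl group on N4, and the substituent on C6.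

Every barrier below is an electronic energy in the gas phase; a gap is called only where it is larger than 1.0 kcal/mol; either member's barrier starts from the separated molecules; the geometries come from B3LYP-D3(BJ)/def2-SVP for both levels.

At B3LYP-D3(BJ)/def2-SVP the calculation gives 4.9 kcal/mol for the 3-pyridyl member and 5.8 kcal/mol for the isopropyl member; at 0.9 kcal/mol apart the two are too close to call.

For the 3-pyridyl member the barrier at B3LYP-D3(BJ)/def2-TZVP is 10.7 kcal/mol, for the isopropyl member it is 12.1 kcal/mol: the two lie 1.4 kcal/mol apart, and the 3-pyridyl member has the lower barrier.

From B3LYP-D3(BJ)/def2-SVP to B3LYP-D3(BJ)/def2-TZVP the 3-pyridyl member's barrier moves by +5.8 kcal/mol and the isopropyl member's by +6.3 kcal/mol: the gap (the isopropyl member's barrier less the 3-pyridyl member's) goes from +0.9 kcal/mol to +1.4 kcal/mol and so moves by 0.5 kcal/mol.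

Over 532 counted pairs, made of 359 reactions of this class, the sizes of the moves have these medians: 5.1 kcal/mol for a barrier, 0.6 kcal/mol for a gap; for eight of ten gaps the move is 1.4 kcal/mol or less; 355 of the pairs have a gap that is called at B3LYP-D3(BJ)/def2-SVP: at B3LYP-D3(BJ)/def2-TZVP the order is kept in 311 of these, turned round in none and too close to call in 44; the count holds this pair too.

With a further pair of the class in view, the gap at B3LYP-D3(BJ)/def2-TZVP is usually found within 1.4 kcal/mol of the gap at B3LYP-D3(BJ)/def2-SVP; a barrier by itself moves by 5.1 kcal/mol in the median, at least twice as far as a gap (0.6 kcal/mol); what is counted is how the change of level carries through a pair, not the error of either level.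

For this pair the gap's move is 0.5 kcal/mol: within the 1.4 kcal/mol of eight in ten; at B3LYP-D3(BJ)/def2-SVP the two are too close to call; at B3LYP-D3(BJ)/def2-TZVP the 3-pyridyl member has the lower barrier.

How often such an estimate holds was counted on some computed cases of the class; for further cases it may hold less often.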